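`C[N+:2]([B-:7](F)(F)[CH2:8][C:3](c1ccco1)=[CH2:4])=[CH2:1]>>C[N:2]([B:7](F)F)[CH2:1][CH2:4][C:3](c1ccco1)=[CH2:8]`

`C[N+:2]([B-:7](F)(F)[CH2:8][C:3](c1c(F)c(F)c(F)c(F)c1F)=[CH2:4])=[CH2:1]>>C[N:2]([B:7](F)F)[CH2:1][CH2:4][C:3](c1c(F)c(F)c(F)c(F)c1F)=[CH2:8]`

The two reactions drawn here belong to one class: read from left to right, each is a transfer of the allyl group from boron to the imine carbon within the adduct of an allylborane with an imine, over a ring of six, giving an aminoborane.

The two structures differ at one place, the group on C3. The 2-furyl member carries a 2-furyl ring there, a five-membered ring with one oxygen, joined through the carbon next to that oxygen. The pentafluorophenyl member carries a pentafluorophenyl ring there, a six-carbon ring with a fluorine on each of its five remaining carbons. Everything else in the two drawings is identical.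

In each reactant, N2 carries a methyl group and a double bond to the methylene carbon C1, and it bears a formal plus charge. N2 is also bonded to B7, which carries two fluorines and a formal minus charge. B7 holds the methylene carbon C8, and C8 is bonded to C3, which has a double bond to the terminal carbon C4.

In the reaction, C4-C1 forms and C8-B7 breaks. In the same step, C3-C8 rises to a double bond, while C4-C3 and N2-C1 each drop to a single bond. The ring of six runs through C1, N2, B7, C8, C3 and C4, and at the transition state it is a chair. The changed group sits on C3, which stands between C4, the carbon that takes the new bond, and C8, the carbon that parts from boron.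

Each product is an aminoborane: N2 carries the methyl group, B7 with its two fluorines, and the chain through C1 and C4 to C3. C3 keeps its ring and has a double bond to the terminal carbon C8. Neither product has a formal charge.

Both members' barriers are counted from the reactant at its lowest located minimum; every barrier below is an electronic energy in the gas phase; which barrier is the lower is said only for gaps over 1.0 kcal/mol; each structure is the one optimised at B3LYP-D3(BJ)/def2-SVP, whatever the level of its energy.

For the 2-furyl member the barrier at M06-2X/def2-TZVP is 6.6 kcal/mol, for the pentafluorophenyl member it is 10.1 kcal/mol; between the two lies a gap of 3.5 kcal/mol, the 2-furyl member being the lower.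

The barriers at ωB97M-V/def2-TZVP are 7.0 kcal/mol for the 2-furyl member and 11.1 kcal/mol for the pentafluorophenyl member: the 2-furyl member has the lower barrier, by 4.1 kcal/mol.

Between M06-2X/def2-TZVP and ωB97M-V/def2-TZVP the two barriers move by +0.4 kcal/mol (the 2-furyl member) and +1.0 kcal/mol (the pentafluorophenyl member); the gap, the pentafluorophenyl member's barrier less the 2-furyl member's, goes from +3.5 kcal/mol to +4.1 kcal/mol: a move of 0.6 kcal/mol.

Across 182 counted pairs of 134 reactions in this class, by size, the median move is 0.9 kcal/mol for a barrier and 0.2 kcal/mol for a gap, and eight gaps of ten move by 0.4 kcal/mol or less; of the 130 pairs with a called gap at M06-2X/def2-TZVP the order is the same at ωB97M-V/def2-TZVP for 127, the other way round for none and too close to call for 3; this pair is among those counted.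

With a further pair of the class in view, the gap at ωB97M-V/def2-TZVP is usually found within 0.4 kcal/mol of the gap at M06-2X/def2-TZVP; against a gap's 0.2 kcal/mol, a barrier's own median move is 0.9 kcal/mol: twice as much or more; these numbers leave aside how near either level comes to the truth.

This pair's own move of the gap, 0.6 kcal/mol, lies beyond the 0.4 kcal/mol that covers eight cases of ten; the pair's order holds: the 2-furyl member has the lower barrier at M06-2X/def2-TZVP and at ωB97M-V/def2-TZVP.

How often such an estimate holds was counted on some computed cases of the class; for further cases it may hold less often.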